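The diene `[CH2:5]=[CH:3][C:8](=[CH2:4])Cl` carries a chlorine atom on C8, an inner carbon bonded to the methylene end C4 and to C3, and C3 in turn is bonded to the methylene end C5. In the dienophile `O=C/[CH:1]=[CH:2]/C(F)(F)F`, C1 bears the aldehyde group and C2 bears the trifluoromethyl group, trans to each other across the C1-C2 double bond. Each end of the diene must bond to one end of that double bond, and there are two ways to pair them. The para paths join C5 to C1 and C4 to C2, as in `Cl[C:8]([CH:3]=[CH2:5])=[CH2:4].O=C/[CH:1]=[CH:2]/C(F)(F)F>>O=C[C@@H:1]1[CH2:5][CH:3]=[C:8](Cl)[CH2:4][C@H:2]1C(F)(F)F`, and close the ring of `O=C[C@@H:1]1[CH2:5][CH:3]=[C:8](Cl)[CH2:4][C@H:2]1C(F)(F)F`, where C8 and C1 stand opposite each other. The meta paths join C5 to C2 and C4 to C1, as in `Cl[C:8]([CH:3]=[CH2:5])=[CH2:4].O=C/[CH:1]=[CH:2]/C(F)(F)F>>O=C[C@H:1]1[CH2:4][C:8](Cl)=[CH:3][CH2:5][C@@H:2]1C(F)(F)F`, and close the ring of `O=C[C@H:1]1[CH2:4][C:8](Cl)=[CH:3][CH2:5][C@@H:2]1C(F)(F)F`, where the single ring atom C4 lies between C8 and C1. In every path the reacting atoms form a ring of six atoms. In the same step C3-C8 rises to a double bond, while C5-C3, C8-C4 and C1-C2 each drop to a single bond. Each pairing goes by two names, endo and exo, with the same bonds in both, and all four paths take the diene s-cis.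

From the structures the forecaster reasoned that the chlorine on C8 would donate into the diene and make C4 its most nucleophilic site. It reasoned that the aldehyde and the trifluoromethyl group would make C2 the most electrophilic carbon of the dienophile. The forecaster expected that pairing C4 with C2 and C5 with C1 would give the best match of charge and orbital coefficients, and that the para paths would lie below the meta paths. It reasoned that the aldehyde would interact with the developing pi system on the endo paths, and that the exo paths would lose that interaction and suffer repulsion from the trifluoromethyl group. The forecaster expected that the barriers would rise from the endo para path through the exo para path and the endo meta path to the exo meta path.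

The level is ωB97M-V/def2-TZVP//B3LYP-D3(BJ)/def2-SVP in the gas phase and the energies are given in electronic energy, unless something else is named; a barrier is counted from the separated molecules. The blind forecast that the barriers would rise in the order the endo para path, the exo para path, the endo meta path and the exo meta path stays open: the calculation does not settle it: in rising order of the barrier in electronic energy above the separated molecules at ωB97M-V/def2-TZVP//B3LYP-D3(BJ)/def2-SVP in the gas phase: the endo meta path, 14.3 kcal/mol, and the endo para path, 14.5 kcal/mol, and the exo meta path, 14.7 kcal/mol, and the exo para path, 14.7 kcal/mol, about the same. Set beside each other, the barrier in electronic energy above the separated molecules at ωB97M-V/def2-TZVP//B3LYP-D3(BJ)/def2-SVP in the gas phase of the endo meta path and that of the endo para path lie 0.2 kcal/mol apart, which counts as about the same. The endo meta path and the endo para path lie too close to name a winner. Against the same endo meta path, the barrier in electronic energy above the separated molecules at ωB97M-V/def2-TZVP//B3LYP-D3(BJ)/def2-SVP in the gas phase of the endo meta path and that of the exo meta path lie 0.4 kcal/mol apart, which counts as about the same, and the barrier in electronic energy above the separated molecules at ωB97M-V/def2-TZVP//B3LYP-D3(BJ)/def2-SVP in the gas phase of the endo meta path and that of the exo para path lie 0.4 kcal/mol apart, which counts as about the same. The four barriers cover a range of 0.4 kcal/mol between the lowest and the highest value of the barrier in electronic energy above the separated molecules at ωB97M-V/def2-TZVP//B3LYP-D3(BJ)/def2-SVP in the gas phase in the series. On the product side, in rising order of the reaction energy in electronic energy between the separate, relaxed molecules of the two sides at ωB97M-V/def2-TZVP//B3LYP-D3(BJ)/def2-SVP in the gas phase: the endo meta path, -50.6 kcal/mol, and the endo para path, -50.6 kcal/mol, and the exo meta path, -50.6 kcal/mol, and the exo para path, -50.6 kcal/mol, about the same.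

For the transition states, the bond orders are of Wiberg's kind, in the IAO basis, at B3LYP-D3(BJ)/def2-SVP. The transition state is early in all four paths. The endo para path comes up for inspection now, with C5-C1 and C4-C2 as its new bonds. C5-C1 has made 22% of its change in bond order at the transition state of the endo para path, and C4-C2 has made 42% of its change in bond order. For this pair of bonds, at the transition state of the endo para path, C4-C2 is further along than C5-C1. As a single figure, on average the two forming bonds stand at 32% of their change in bond order at the transition state of the endo para path.

The exo para path makes the same two bonds. C5-C1 has made 22% of its change in bond order at the transition state of the exo para path, and C4-C2 has made 44% of its change in bond order. Here too the pair can be ranked: at the transition state of the exo para path, C4-C2 is further along than C5-C1. As for the mean, on average the two forming bonds stand at 33% of their change in bond order at the transition state of the exo para path.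

The endo meta path makes C5-C2 and C4-C1 in their place. C5-C2 has made 39% of its change in bond order at the transition state of the endo meta path, and C4-C1 has made 25% of its change in bond order. Its mean figure reads alongside: on average the two forming bonds stand at 32% of their change in bond order.

The exo meta path makes those same two bonds. C5-C2 has made 41% of its change in bond order at the transition state of the exo meta path, and C4-C1 has made 26% of its change in bond order. Over both bonds, on average the two forming bonds stand at 33% of their change in bond order.

One measure brings all four transition states onto a common scale: in rising order of the synchronicity at the transition state: the exo para path, 0.68, and the endo para path, 0.69, about the same; the endo meta path, 0.77, and the exo meta path, 0.79, about the same.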